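`CC[C:8]1=[CH:7][CH:3]=[CH:5][C@@H:6]1[Si:2](C)(C)C`

A: On the left, the trimethylsilyl group sits on C6, which also bears one hydrogen. The ethyl group sits on C8, the neighbouring ring atom, and C8 is double-bonded to C7.

B: And the step as drawn?

A: It is `CC[C:8]1=[CH:7][CH:3]=[CH:5][C@@H:6]1[Si:2](C)(C)C>>CC[C@@:8]1([Si:2](C)(C)C)[CH:7]=[CH:3][CH:5]=[CH:6]1`.

B: Which bonds change?

A: Si2-C8 forms and Si2-C6 breaks. C8-C7 drops to a single bond and C7-C3 rises to a double bond. C3-C5 drops to a single bond and C6-C5 rises to a double bond.

A: As drawn, from left to right, this step is a [1,5]-sigmatropic shift of a silyl group around a cyclopentadiene ring.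

B: What would one expect from the structures alone?

A: The forecaster reasoned that the diffuse orbitals of silicon should bridge C6 and C8 in a three-centre transition state. It judged the shift to be intrinsically easy. It expected the ethyl group on C8 to push the barrier slightly upward.

B: And the two ends of the path?

A: The forecaster argued that the ethyl group should stabilise the diene from its double-bond carbon in the reactant, and it reasoned that this gain would be lost in the product. It also expected some cost from the silyl and ethyl groups sharing C8. The forecaster concluded that the product should lie uphill.

B: So how high is the climb?

A: Barriers are counted from the reactant at its lowest located minimum; unless something else is named they are given in electronic energy, in the gas phase, at ωB97M-V/def2-TZVP//B3LYP-D3(BJ)/def2-SVP. The calculation finds a barrier in electronic energy above the reactant at its lowest located minimum at ωB97M-V/def2-TZVP//B3LYP-D3(BJ)/def2-SVP in the gas phase that comes to 15.0 kcal/mol. The blind forecast of 14.0 kcal/mol for the barrier in electronic energy above the reactant at its lowest located minimum at ωB97M-V/def2-TZVP//B3LYP-D3(BJ)/def2-SVP in the gas phase lies 1.0 kcal/mol under the calculated value and counts as a hit.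

B: Now the other kinds of energy at that same saddle point. What about zero-point energy?

A: With it the climb stands at a barrier in electronic energy with zero-point energy above the reactant at its lowest located minimum at ωB97M-V/def2-TZVP//B3LYP-D3(BJ)/def2-SVP in the gas phase that comes to 14.8 kcal/mol. Enthalpy brings a barrier in enthalpy above the reactant at its lowest located minimum at ωB97M-V/def2-TZVP//B3LYP-D3(BJ)/def2-SVP in the gas phase that comes to 14.4 kcal/mol.

B: And free energy?

A: The harmonic treatment yields a barrier in free energy (harmonic, 1 atm) above the reactant at its lowest located minimum at ωB97M-V/def2-TZVP//B3LYP-D3(BJ)/def2-SVP in the gas phase that comes to 15.4 kcal/mol.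

B: What does the treatment of low modes after Grimme do?

A: Each vibration's entropy is placed between that of a harmonic oscillator and that of a free rotor, the softer the vibration the closer to the rotor, while zero-point energy and enthalpy stay harmonic. Here that treatment yields a barrier in free energy (low modes after Grimme, 1 atm) above the reactant at its lowest located minimum at ωB97M-V/def2-TZVP//B3LYP-D3(BJ)/def2-SVP in the gas phase that comes to 15.4 kcal/mol.

B: And the standard state?

A: The harmonic form then carries a barrier in free energy (harmonic, 1 M) above the reactant at its lowest located minimum at ωB97M-V/def2-TZVP//B3LYP-D3(BJ)/def2-SVP in the gas phase that comes to 15.4 kcal/mol. The Grimme form carries a barrier in free energy (low modes after Grimme, 1 M) above the reactant at its lowest located minimum at ωB97M-V/def2-TZVP//B3LYP-D3(BJ)/def2-SVP in the gas phase that comes to 15.4 kcal/mol.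

B: Where does the step lead?

A: The path shows a reaction energy in electronic energy between the minima at the two ends of the path at ωB97M-V/def2-TZVP//B3LYP-D3(BJ)/def2-SVP in the gas phase that comes to 2.9 kcal/mol. It also shows a reaction energy in electronic energy between the minima at the two ends of the path at B3LYP-D3(BJ)/def2-SVP in the gas phase that comes to 3.4 kcal/mol. The two sides show a reaction energy in electronic energy between the separate, relaxed molecules of the two sides at ωB97M-V/def2-TZVP//B3LYP-D3(BJ)/def2-SVP in the gas phase that comes to 2.9 kcal/mol. The blind forecast of 3.0 kcal/mol for the reaction energy in electronic energy between the separate, relaxed molecules of the two sides at ωB97M-V/def2-TZVP//B3LYP-D3(BJ)/def2-SVP in the gas phase lies 0.1 kcal/mol over the calculated value and counts as a hit.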